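A: On seeing `[H]/[N:7]=[NH+:9]/[C:1](O)=[C:3](/C)[N-:5]O`, the forecaster thought of an intramolecular ring closure. The formally negative N5, which carries a hydroxyl group, lies at one end of the chain. The terminal N7 of the cationic diazene unit lies at the other. The product is `CC1=C(O)NNN1O`, a ring of five atoms with three nitrogens and two carbons.

B: So which bond has to be made?

A: Only one as drawn: N5-N7 forms. Nothing is broken. The methyl group on C3 and the hydroxyl group on C1 are the same on both sides of the arrow.

B: And what did the forecaster make of the energy cost?

A: The forecaster reasoned that opposite formal charges on N5 and the diazene unit would pull the chain toward the ring. It reasoned that a closure with no bond breaking should be very easy. The costs it pictured were pyramidalization at the two nitrogens and lost conjugation, and it expected them to be minor. It therefore expected a low barrier.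

B: And the look of the saddle point?

A: The forecaster expected an early transition state, with the azo unit hardly distorted. The new bond should still be long there, it thought, beyond a normal nitrogen-nitrogen single bond.

B: Then start with the geometry. How long is the new bond at the top?

A: The calculation gives N5-N7 measuring 2.01 Å at the transition state, against N5-N7 measuring 1.41 Å at the product end of the path. On that length: the blind forecast of 2.10 Å for N5-N7 at the transition state is 0.09 Å longer than the calculated value and counts as a hit.

B: Is it a proper saddle point for this motion?

A: The calculation finds a single imaginary frequency of 258i cm-1, and along the path the bonds change in one stage.

B: A length alone does not tell me how much bond there is. What are your conventions?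

A: For what comes next, charges are IAO charges and bond orders are Wiberg bond orders in the IAO basis, at B3LYP-D3(BJ)/def2-SVP. The calculation gives an N5-N7 bond order of 0.53 at the transition state, and N5-N7 has covered 44% of the way to its product bond order.

B: What about the rest of the ring at that point?

A: The calculation gives an N7-N9 bond order of 1.23 and an N5-C3 bond order of 1.28. For the carbon pair it gives a C1-C3 bond order of 1.49.

B: Do the charges on the two nitrogens move?

A: For N5 the calculation gives a charge of -0.13 e on N5 at the reactant end of the path and a charge of -0.11 e on N5 at the transition state. For N7 it gives a charge of -0.46 e on N7 at the reactant end of the path and a charge of -0.31 e on N7 at the transition state.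

B: Where does that place the transition state along the path?

A: On its position: the blind forecast that the transition state would be early does not hold: this is a central transition state.

B: Now the energies. What is counted from where?

A: The convention is this: unless something else is named, an energy here is an electronic energy at ωB97M-V/def2-TZVP on geometries from B3LYP-D3(BJ)/def2-SVP in the gas phase, and a barrier is counted from the minimum at the reactant end of the path. For the ring closure as a whole the calculation gives a -6.6 kcal/mol reaction energy in electronic energy between the minima at the two ends of the path at ωB97M-V/def2-TZVP//B3LYP-D3(BJ)/def2-SVP in the gas phase.

B: And the climb?

A: The calculation gives a barrier in electronic energy above the minimum at the reactant end of the path at ωB97M-V/def2-TZVP//B3LYP-D3(BJ)/def2-SVP in the gas phase that comes to 23.7 kcal/mol. On the barrier: the blind forecast of 5.0 kcal/mol for the barrier in electronic energy above the minimum at the reactant end of the path at ωB97M-V/def2-TZVP//B3LYP-D3(BJ)/def2-SVP in the gas phase lies 18.7 kcal/mol under the calculated value.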